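The forecaster could see the two structures, the bonds that change, the level and the medium. It could see no number from the calculation. The drawing is `CC(C)C[C:7](=[O:4])[CH:6]=[C:3]=[O:9].C1C[C:8](=[O:1])C1>>CC(C)C[C:7]1=[CH:6][C:3](=[O:9])[O:1][C:8]2(CCC2)[O:4]1`. The step drawn here, read from left to right, is a [4+2] cycloaddition of an alpha-oxoketene with a carbonyl compound to a 1,3-dioxin-4-one. Partner A is `CC(C)C[C:7](=[O:4])[CH:6]=[C:3]=[O:9]`, which bears C3, O4, C6, C7 and O9, and partner B is `[O:1]=[C:8]1CCC1`, which bears O1 and C8.

Reading the drawing as any synthetic chemist would, partner A has a ketone carbon C7 that bears O4 and an isobutyl group. C7 is joined to C6, and C6 is double bonded to the ketene carbon C3, which carries O9. Partner B is a ketone in a four-membered ring. Its carbonyl is made up of C8 and O1. The chain O4, C7, C6, C3 of partner A meets the pair C8, O1 of partner B. Two bonds form, O4-C8 and C3-O1, while C7-C6 rises to a double bond, and O4-C7, C6-C3 and C8-O1 each drop to a single bond. The product has a six-membered ring that shares one carbon with the four-membered ring.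

From these structures one would expect the ketene carbon C3 to be strongly electrophilic, sitting between a carbonyl oxygen and a conjugated enone. The forecaster reasoned that the ketone oxygen O1 would attack C3 first and turn the ketene into a developing ester enolate. O4 was thought to be only a modest nucleophile. The forecaster expected O4 to close onto C8 later, pulled along by the partial positive charge that donation from O1 would leave on C8. So the forecaster pictured C3-O1 as well advanced and O4-C8 as still long at the transition state. The forecaster concluded that the transition state would be central overall because C3-O1 would be largely formed while O4-C8 would still be loose. The forecaster expected this ketene to be very reactive toward carbonyl partners and a simple ketone to be a weaker partner than an aldehyde, and it reasoned from both to its figure for the barrier.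

Now the calculated structure. Start with the bond from the acyl oxygen of partner A. The path closes with O4-C8 measuring 1.43 Å at the product end of the path, and the optimised saddle point has O4-C8 measuring 2.22 Å at the transition state. The forecast of 2.35 Å for O4-C8 is 0.13 Å longer than the calculated value and counts as a hit.

The other new bond sits at the ketene carbon. Here the path closes with C3-O1 measuring 1.39 Å at the product end of the path, and the saddle point brings C3-O1 measuring 1.94 Å at the transition state. The forecast of 1.85 Å for C3-O1 is 0.09 Å shorter than the calculated value and counts as a hit.

Lengths are one ruler, and electron counts between atoms are another. Bond orders are Wiberg bond orders in the IAO basis and charges are IAO charges, at B3LYP-D3(BJ)/def2-SVP. Among the bonds of the two partners being reshuffled, the saddle point carries a bond order of 1.20 for C7-C6 at the transition state, a bond order of 1.44 for C6-C3 and a bond order of 1.65 for C8-O1. For the two new bonds it carries a bond order of 0.15 for O4-C8 and a bond order of 0.30 for C3-O1. O4-C8 has covered 16% of the way to its product bond order, and C3-O1 has covered 31% of the way to its product bond order. The pair has a synchronicity of 0.68 at the transition state. The two forming bonds have made 23% of their change in bond order on average at the transition state. The blind forecast that the transition state would be central does not hold: the saddle point is early.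

That leaves the energy of the step. The level is ωB97M-V/def2-TZVP//B3LYP-D3(BJ)/def2-SVP in the gas phase and the energies are given in free energy (harmonic, 1 M), unless something else is named; a barrier is counted from the complex of the two partners. Bending the partners into their shapes at the saddle point has a price: the electronic distortion energy of partner B at B3LYP-D3(BJ)/def2-SVP in the gas phase, 3.0 kcal/mol, is smaller than that of partner A, 15.8 kcal/mol. Against that price stands an electronic interaction energy of -21.9 kcal/mol between the two distorted partners at the transition state at B3LYP-D3(BJ)/def2-SVP in the gas phase. Across the step, the calculation gives a reaction energy in free energy (harmonic, 1 M) between the minima at the two ends of the path at ωB97M-V/def2-TZVP//B3LYP-D3(BJ)/def2-SVP in the gas phase that comes to -14.7 kcal/mol. For the climb to the saddle point there is a barrier in free energy (harmonic, 1 M) above the complex of the two partners at ωB97M-V/def2-TZVP//B3LYP-D3(BJ)/def2-SVP in the gas phase that comes to 12.8 kcal/mol. The blind forecast of 20.0 kcal/mol for the barrier in free energy (harmonic, 1 M) above the complex of the two partners at ωB97M-V/def2-TZVP//B3LYP-D3(BJ)/def2-SVP in the gas phase lies 7.2 kcal/mol over the calculated value.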